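`c1cc([C@@H:8]2[N:4]=[CH:1][CH2:2]2)co1`

Four bonds change in this step: C2-C8 breaks, C2-C1 rises to a double bond, N4-C8 rises to a double bond, and C1-N4 drops to a single bond. The reactant, `C1=N[C@@H](c2ccoc2)C1`, is a four-membered ring of three carbons and one nitrogen, and its one double bond joins a ring carbon to that nitrogen. With the labels, `c1cc([C@@H:8]2[N:4]=[CH:1][CH2:2]2)co1`, the ring runs from C8 to N4, from N4 to C1, from C1 to C2 and from C2 back to C8. N4 carries neither a hydrogen nor a substituent. C1 is the imine carbon, with one hydrogen, and C2 is a methylene. C8 is the saturated carbon on nitrogen, and it bears one hydrogen and the sole substituent of the ring. That substituent is a furan ring, attached through a ring carbon that has no bond to the furan oxygen. C8 is also the one stereocentre of the reactant. The bond that is lost runs between the methylene and the carbon bearing the furan ring.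

Cleavage of that bond opens the ring and leaves an open chain of four heavy atoms, `C=C/N=C/c1ccoc1`, labelled `c1cc(/[CH:8]=[N:4]/[CH:1]=[CH2:2])co1`, with C2, C1, N4 and C8 in that sequence. C2 is now a terminal methylene end, and with C1 it makes up a vinyl group on N4. C8 keeps its hydrogen and the furan ring, which stays intact and now stands directly on a carbon-nitrogen double bond. The product has no stereocentre, and as drawn the furan ring and the vinyl group lie on opposite sides of that carbon-nitrogen double bond. Reactant and product are isomers, and every carbon keeps the hydrogens it had.

A card of this reaction's class is counted over 46 reactions that we have computed ourselves, each with a path that joins its two ends; each is, as drawn, a four-electron ring opening of a 1-azetine; all of them are computed here along the path that forms the new carbon-nitrogen double bond in the (E) form, and start from a 1-azetine with a group at position 4, the saturated carbon on nitrogen. At ωB97M-V/def2-TZVP//B3LYP-D3(BJ)/def2-SVP in the gas phase, all energies are electronic; a barrier counts from the minimum at the reactant end of the path. Eight of ten barriers of the card lie between 26.7 kcal/mol and 34.4 kcal/mol; the median is 30.6 kcal/mol. How far such an estimate carries, the members show: left out in turn and given the median of the others, they are missed by 2.3 kcal/mol on the mean; for 59% of them the estimate lies within two kcal/mol. The card's estimate for this reaction, made without it, comes to 30.6 kcal/mol. Calculated, the barrier is 30.1 kcal/mol. That lies inside the span of the card's middle eight tenths. The estimate missed by 0.5 kcal/mol, too high; that is smaller than the card's mean error of 2.3 kcal/mol. At the saddle point, for C2-C8 the card's middle eight tenths run from 2.06 Å to 2.11 Å, the card's estimate is 2.09 Å, the calculated length 2.09 Å. The saddle point is central, judged by how far the bond changes have come.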